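Start at the reactant end and take nothing on trust, the drawing included: `C=C[N:2]=[N+:1]=[N-:8].c1cc(C[C:4]#[CH:7])co1>>C=C[n:2]1[n:1][n:8][c:4](Cc2ccoc2)[cH:7]1`. The step drawn here, read from left to right, is a 1,3-dipolar cycloaddition of an azide to an alkyne.

On the left stand two separate molecules. In the azide a chain of three nitrogens runs N2, N1, N8: N2 carries the vinyl group, N1 bears the formal positive charge and N8 the formal negative one. In the alkyne C7 is the terminal carbon and bears a hydrogen, while C4 carries a methylene group, and that methylene links to a furan ring of five atoms, one of them oxygen.

On the right the two molecules are one. Read the new ring round: N2 is joined to N1, N1 to N8, N8 to C4, C4 to C7, and C7 to N2, five ring atoms. Two bonds are drawn as new, N2-C7 and N8-C4. So N2 lands on the carbon that holds the hydrogen, and N8 on the carbon that holds the methylene. The vinyl group stays on N2, and the methylene with its furan ring stays on C4. The drawing says what joins to what; the cost and the place on the way are for the calculation to tell.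

Energies are given in electronic energy at B3LYP-D3(BJ)/def2-SVP in the gas phase and a barrier is counted from the complex of the two partners, unless something else is named. By bond order is meant the Wiberg bond order in the IAO basis, by charge the IAO charge.

How far apart do N2 and C7 stand on the climb, and N8 and C4? In the calculation, once 26% of the stretch of the path in which the bonds change lies behind, the electronic energy at B3LYP-D3(BJ)/def2-SVP in the gas phase has come to 19.2 kcal/mol above the complex of the two partners; N2-C7 measures 2.27 Å (bond order 0.21), N8-C4 measures 2.23 Å (0.23).

Where does the transition state lie on this stretch? Along the computed path, the transition state lies at 31% of the stretch of the path in which the bonds change.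

How high is it? The calculation gives a 19.6 kcal/mol barrier at B3LYP-D3(BJ)/def2-SVP in the gas phase, in electronic energy, above the complex of the two partners. Beside it stands a 24.4 kcal/mol barrier at ωB97M-V/def2-TZVP//B3LYP-D3(BJ)/def2-SVP in the gas phase, in electronic energy, above the complex of the two partners.

How much of N2-C7 and N8-C4 exists at that saddle point? At the transition state the two forming bonds stand, on average, at 22% of their change in bond order; under 40% counts as early and over 60% as late, so it is early; the per cent of the stretch measures something else, the place on the way.

What have N2-C7 and N8-C4 become on the far side of the barrier? On that far side, once 75% of the stretch of the path in which the bonds change lies behind, the electronic energy at B3LYP-D3(BJ)/def2-SVP in the gas phase has come to 14.0 kcal/mol below the complex of the two partners; N2-C7 measures 1.78 Å (bond order 0.86), N8-C4 measures 1.57 Å (1.00).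

At 75% of that stretch the path is not yet at its end: the energy there lies 53.4 kcal/mol above the minimum at the product end of the path. Over the whole path the calculation finds a -67.4 kcal/mol reaction energy at B3LYP-D3(BJ)/def2-SVP in the gas phase, in electronic energy, between the minima at the two ends of the path.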